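Start with what is drawn. The dipole `Br[C:6]#[N+:3][O-:1]` is a chain of three atoms, O1, N3 and C6, with a bromine on C6 and the formal negative charge on O1. Its partner `CC(=O)[C:7]1=[CH:4]C(=O)C=CC1=O` is a six-membered ring with two ring carbonyl groups. C7 carries an acetyl group and sits next to one ring carbonyl, and C4 carries a hydrogen and sits next to the other ring carbonyl. C6-C7 forms and O1-C4 forms, so a new ring is fused onto the old one in `CC(=O)[C@@:7]12C(=O)C=CC(=O)[C@@H:4]1[O:1][N:3]=[C:6]2Br`, and C7 ends up with four carbon neighbours.

From the structures alone, the forecaster reasoned that the three carbonyl groups around the double bond should make it very ready to accept electrons from the dipole. It reasoned that C6 would go to C7, which it mistook for the carbon made most electrophilic by its neighbours; the carbonyl groups on C7 in fact make C4 the more electrophilic one. The forecaster expected the climb to be kept from vanishing by the making of a quaternary centre and by some lost conjugation at C7. For the energy released, the forecaster argued that two pi bonds would turn into two sigma bonds and that the remaining enone would keep its conjugation. It thought that the fused ring system and the lost cross-conjugation of the acetyl group should take something back.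

Now to the energies, with the convention stated once: the level is ωB97M-V/def2-TZVP//B3LYP-D3(BJ)/def2-SVP in the gas phase and the energies are given in electronic energy, unless something else is named; a barrier is counted from the separated molecules. For this saddle point, a ring of five reacting atoms with a neighbouring carbonyl group turned s-cis to the reacting double bond, the calculation finds a barrier in electronic energy above the separated molecules at ωB97M-V/def2-TZVP//B3LYP-D3(BJ)/def2-SVP in the gas phase that comes to 5.6 kcal/mol. On the height of that climb, the blind forecast of 11.0 kcal/mol for the barrier in electronic energy above the separated molecules at ωB97M-V/def2-TZVP//B3LYP-D3(BJ)/def2-SVP in the gas phase came out 5.4 kcal/mol too high. The product side comes out with a reaction energy in electronic energy between the separate, relaxed molecules of the two sides at ωB97M-V/def2-TZVP//B3LYP-D3(BJ)/def2-SVP in the gas phase that comes to -47.3 kcal/mol. The blind forecast of -38.0 kcal/mol for the reaction energy in electronic energy between the separate, relaxed molecules of the two sides at ωB97M-V/def2-TZVP//B3LYP-D3(BJ)/def2-SVP in the gas phase came out 9.3 kcal/mol too high.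

The same saddle point carries other figures as well: keeping the structures of the saddle point and of the minima on both sides as B3LYP-D3(BJ)/def2-SVP gave them, the barrier in electronic energy above the separated molecules in the gas phase is 1.1 kcal/mol at B3LYP-D3(BJ)/def2-SVP, 9.8 kcal/mol at B3LYP/6-31G(d), -0.7 kcal/mol at B3LYP-D3(BJ)/6-31G(d), 5.5 kcal/mol at M06-2X/6-31G(d) and 5.6 kcal/mol at ωB97M-V/def2-TZVP. Seen from the level of the geometry, going from B3LYP-D3(BJ)/def2-SVP to B3LYP/6-31G(d)//B3LYP-D3(BJ)/def2-SVP, in electronic energy in the gas phase, raises the barrier, counted from the separated molecules, by 8.7 kcal/mol. With the dispersion-corrected version of that functional, going from B3LYP-D3(BJ)/def2-SVP to B3LYP-D3(BJ)/6-31G(d)//B3LYP-D3(BJ)/def2-SVP, in electronic energy in the gas phase, lowers the barrier, counted from the separated molecules, by 1.8 kcal/mol. For the remaining functional, going from B3LYP-D3(BJ)/def2-SVP to M06-2X/6-31G(d)//B3LYP-D3(BJ)/def2-SVP, in electronic energy in the gas phase, raises the barrier, counted from the separated molecules, by 4.5 kcal/mol.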